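Look at the two reactants as drawn before you think about any energy. The hydrogen member is `[H]/[N:8]=[C:6](\C)[C:4](=C)[CH2:5]N` and the methyl member is `C=[C:4](/[C:6](C)=[N:8]/C)[CH2:5]N`. In both, C4 carries a terminal methylene group, the imine carbon C6 and the aminomethyl carbon C5. C6 bears a methyl group and is doubly bonded to N8. What differs? Only the group on N8, a hydrogen in one case and a methyl group in the other. The whole step for the hydrogen member is `[H]/[N:8]=[C:6](\C)[C:4](=C)[CH2:5]N>>C=[C:4]=[C:6](C)[NH:8][CH2:5]N`.

Which bonds must change? C5-C4 breaks and C5-N8 forms. The four atoms C4, C5, C6 and N8 make up the ring of the transition state. The varied group sits directly on an atom that receives a bond.

What would you guess from that? The forecaster reasoned that the amino group on C5 lets this carbon take on some positive character while it is handed to N8. It argued that a methyl group on N8 should make the nitrogen lone pair readier to bind C5 than a hydrogen does. The forecaster thought that the methyl group next to the incoming carbon would cost something, but expected the electronic help to outweigh that cost.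

Now the energies need a convention: what follows is electronic energy at B3LYP-D3/TZVP in the gas phase wherever nothing else is named, with each barrier counted from the reactant as the data set optimised it on its own. The energies are the RGD1 data set's own, at B3LYP-D3/TZVP; the set assigned each saddle point to its reaction with a trained classifier and reports no path followed from any of them at a DFT level; bond orders and charges are ours, at B3LYP-D3(BJ)/def2-SVP on the data set's geometries. On the two barriers: the barrier in electronic energy at B3LYP-D3/TZVP in the gas phase (above the reactant as the data set optimised it on its own) of the methyl member and that of the hydrogen member lie 0.5 kcal/mol apart, which counts as about the same. On the barriers of the two members: the blind forecast that the methyl member would have the lower barrier does not hold: the barrier in electronic energy at B3LYP-D3/TZVP in the gas phase (above the reactant as the data set optimised it on its own) for the hydrogen member, 80.9 kcal/mol, and that for the methyl member, 80.4 kcal/mol, are about the same.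

Next, put the two saddle points side by side, and note that by bond order is meant the Wiberg bond order in the IAO basis, by charge the IAO charge, at B3LYP-D3(BJ)/def2-SVP on the data set's geometries. The changed group sits on N8. What charge does that nitrogen carry? The calculation finds that the charge on N8 at the transition state of the hydrogen member, -0.53 e, is more negative than that at the transition state of the methyl member, -0.36 e. The new bond to that atom shows C5-N8 at 2.41 Å at the transition state of the hydrogen member and C5-N8 at 2.38 Å at the transition state of the methyl member. For the breaking bond, C5-C4 at the transition state of the hydrogen member, 2.72 Å, is longer than that bond at the transition state of the methyl member, 2.65 Å. How do the two bonds compare within each saddle point? In one, at the transition state of the hydrogen member, C5-C4 is further along than C5-N8, and in the other, at the transition state of the methyl member, C5-C4 is further along than C5-N8. For the migrating carbon, the charge on C5 at the transition state of the hydrogen member, -0.04 e, and that at the transition state of the methyl member, -0.05 e, are about the same. For the carbon it leaves, the charge on C4 at the transition state of the hydrogen member, -0.27 e, is more negative than that at the transition state of the methyl member, -0.23 e. On the position of the saddle point, the transition state is central in both members. And for the products, `C=C=C(C)NCN` and `C=C=C(C)N(C)CN`, the calculation finds that the reaction energy in electronic energy at B3LYP-D3/TZVP in the gas phase (between the molecules of the two sides, each as the data set optimised it on its own) for the hydrogen member, 21.1 kcal/mol, and that for the methyl member, 21.5 kcal/mol, are about the same.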